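Look first at the atoms that react in `c1cc(-[c:6]2[cH:5][cH:2][c:10]([O:11][CH2:3][CH:9]=[CH2:8])[cH:13][cH:1]2)co1>>c1cc([C:6]2=[CH:5][C@@H:2]([CH2:8][CH:9]=[CH2:3])[C:10](=[O:11])[CH:13]=[CH:1]2)co1`. On the left, an allyl group hangs by its methylene end C3 from O11, and O11 sits on the ring carbon C10. C2, a ring neighbour of C10, bears a hydrogen and no other group. A furyl group sits on C6, the ring carbon opposite C10.

Which bonds must change? C2-C8 forms and O11-C3 breaks, so the allyl group moves from oxygen to ring carbon and is joined by its other end. C10-O11 rises to a double bond and becomes a ketone group. C3-C9 rises to a double bond, and C9-C8 drops to a single bond. In the ring, C5-C6 and C1-C13 gain double-bond character.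

As drawn, from left to right, this step is a Claisen-type [3,3]-sigmatropic rearrangement of an allyl vinyl or allyl aryl ether, sulfide or amine.

How high should this step be? The forecaster reasoned that the ring gives up its aromatic stabilisation on the way to the transition state. It thought that the developing carbonyl at O11 and the partial bond at C2 would repay a part of that cost. The forecaster expected the furyl group to ease the barrier slightly through extended conjugation. Nothing at C2 should push the barrier up.

And how should the two ends compare? The forecaster judged that the lost stabilisation would outweigh the carbonyl gain. The furyl conjugation should temper the cost somewhat, and the step should still end mildly uphill.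

What does the climb come to? Unless the sentence names something else, read every energy as electronic energy at ωB97M-V/def2-TZVP on geometries from B3LYP-D3(BJ)/def2-SVP in the gas phase and every barrier as measured from the reactant at its lowest located minimum. The calculation finds a 40.5 kcal/mol barrier at ωB97M-V/def2-TZVP//B3LYP-D3(BJ)/def2-SVP in the gas phase, in electronic energy, above the reactant at its lowest located minimum. The blind forecast of 33.0 kcal/mol for the barrier in electronic energy above the reactant at its lowest located minimum at ωB97M-V/def2-TZVP//B3LYP-D3(BJ)/def2-SVP in the gas phase turned out 7.5 kcal/mol too low.

Does the number stay put from one kind of energy to the next? Zero-point energy comes in with a 39.0 kcal/mol barrier at ωB97M-V/def2-TZVP//B3LYP-D3(BJ)/def2-SVP in the gas phase, in electronic energy with zero-point energy, above the reactant at its lowest located minimum. Enthalpy brings a 38.7 kcal/mol barrier at ωB97M-V/def2-TZVP//B3LYP-D3(BJ)/def2-SVP in the gas phase, in enthalpy, above the reactant at its lowest located minimum. For harmonic free energy, the path has a 40.0 kcal/mol barrier at ωB97M-V/def2-TZVP//B3LYP-D3(BJ)/def2-SVP in the gas phase, in free energy (harmonic, 1 atm), above the reactant at its lowest located minimum. Grimme's treatment of the low modes gives a 39.6 kcal/mol barrier at ωB97M-V/def2-TZVP//B3LYP-D3(BJ)/def2-SVP in the gas phase, in free energy (low modes after Grimme, 1 atm), above the reactant at its lowest located minimum.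

What remains is the reference state. The standard state of a free energy fixes the amount of each species at which it is counted: a set concentration for dissolved species, a set pressure for a gas. On the concentration scale, the harmonic treatment yields a 40.0 kcal/mol barrier at ωB97M-V/def2-TZVP//B3LYP-D3(BJ)/def2-SVP in the gas phase, in free energy (harmonic, 1 M), above the reactant at its lowest located minimum. For the low modes after Grimme, the concentration scale yields a 39.6 kcal/mol barrier at ωB97M-V/def2-TZVP//B3LYP-D3(BJ)/def2-SVP in the gas phase, in free energy (low modes after Grimme, 1 M), above the reactant at its lowest located minimum.

Where does the step lead? The path's two ends show a reaction energy of 12.7 kcal/mol at B3LYP-D3(BJ)/def2-SVP in the gas phase, in electronic energy, between the minima at the two ends of the path. Those ends also carry a reaction energy of 10.8 kcal/mol at ωB97M-V/def2-TZVP//B3LYP-D3(BJ)/def2-SVP in the gas phase, in electronic energy, between the minima at the two ends of the path. The step closes with a reaction energy of 9.0 kcal/mol at ωB97M-V/def2-TZVP//B3LYP-D3(BJ)/def2-SVP in the gas phase, in electronic energy, between the reactant and the product, each at its lowest located minimum. The blind forecast of 6.0 kcal/mol for the reaction energy in electronic energy between the reactant and the product, each at its lowest located minimum at ωB97M-V/def2-TZVP//B3LYP-D3(BJ)/def2-SVP in the gas phase turned out 3.0 kcal/mol too low.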